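Student: how close can somebody come to the transition state of this ring closure who has only the drawn structures in front of them?

Let us take one concrete attempt and walk through it. The forecaster could see the two molecules, the atoms that react, and the bonds that change. It could see no energy, no length and no bond order of the calculation. The whole reaction as drawn is `CC[C:4]#[N+:2][N-:9]C.FC(F)(F)[C:1]#[CH:3]>>CC[c:4]1[n:2][n:9](C)[cH:3][c:1]1C(F)(F)F`. To fix the names, partner A is `CC[C:4]#[N+:2][N-:9]C`, which bears N2, C4 and N9, and partner B is `[CH:3]#[C:1]C(F)(F)F`, which bears C1 and C3. In partner A the three atoms C4, N2 and N9 stand in a row, with an ethyl group on C4 and a methyl group on N9, a formal positive charge on N2 and a formal negative charge on N9. In partner B the trifluoromethyl group is on C1, and C3 carries a hydrogen. The product `CC[c:4]1[n:2][n:9](C)[cH:3][c:1]1C(F)(F)F` is a five-membered ring. To make it, C4-C1 forms and N9-C3 forms, and no bond is marked as breaking.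

Now the reasoning from the structures alone. The forecaster reasoned that C4 should be the more nucleophilic end of partner A, and that the trifluoromethyl group should make C3 the most electrophilic carbon of partner B. The forecaster judged that joining C4 to C1 and N9 to C3 would be the less natural of the two possible pairings. It therefore expected a barrier somewhat above that of the better-matched orientation, yet one kept down by a reactive partner A and an activated triple bond. For the geometry the forecaster expected the carbon-carbon contact to be the shorter one, since it thought that this bond would draw on the more nucleophilic end, and it expected the nitrogen-carbon contact to stay longer. The forecaster also reasoned that a strongly exergonic ring closure with both new bonds still long should have an early transition state.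

What does the optimised saddle point look like? Start with the carbon-carbon contact, where the calculation finds C4-C1 at 2.42 Å at the transition state. The forecast of 2.25 Å for C4-C1 came out 0.17 Å too short. The other contact appears as N9-C3 at 2.41 Å. On this nitrogen-carbon distance, the forecast of 2.45 Å for N9-C3 came out 0.04 Å too long, which counts as a hit. For scale, the finished ring has C4-C1 at 1.43 Å at the product end of the path and N9-C3 at 1.35 Å. The saddle point carries a single imaginary frequency of 259i cm-1, and within that motion C4-C1 makes up 52% of the stretching of the two forming bonds in the imaginary mode.

Lengths are one measure of a bond, bond orders another. A word on terms: by bond order is meant the Wiberg bond order in the IAO basis, by charge the IAO charge, at B3LYP-D3(BJ)/def2-SVP. By that measure the bond order of C4-C1 at the transition state, 0.18, and that of N9-C3, 0.19, are about the same. Set against the values in the product, on average the two forming bonds stand at 13% of their change in bond order at the transition state. As to where the saddle point lies on the path, the blind forecast that the transition state would be early holds: the transition state is early.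

You may also ask which way the electrons move between the two molecules. In the frontier orbitals, the gap from the HOMO of partner A to the LUMO of partner B at B3LYP-D3(BJ)/def2-SVP, 5.4 eV, is smaller than the gap from the HOMO of partner B to the LUMO of partner A at B3LYP-D3(BJ)/def2-SVP, 8.6 eV. In the charges at the saddle point, partner A has given up 0.13 e of charge at the transition state.

That leaves the energies, and they need a convention before any value means something: barriers are counted from the complex of the two partners; unless something else is named they are given in free energy (harmonic, 1 atm), in the gas phase, at ωB97M-V/def2-TZVP//B3LYP-D3(BJ)/def2-SVP. The ring closure itself comes with a -107.8 kcal/mol reaction energy in free energy (harmonic, 1 atm) between the minima at the two ends of the path at ωB97M-V/def2-TZVP//B3LYP-D3(BJ)/def2-SVP in the gas phase. For the climb, the optimised structures yield a barrier of 8.7 kcal/mol in free energy (harmonic, 1 atm) above the complex of the two partners at ωB97M-V/def2-TZVP//B3LYP-D3(BJ)/def2-SVP in the gas phase. Here the blind forecast of 16.0 kcal/mol for the barrier in free energy (harmonic, 1 atm) above the complex of the two partners at ωB97M-V/def2-TZVP//B3LYP-D3(BJ)/def2-SVP in the gas phase came out 7.3 kcal/mol too high.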